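The forecaster thought at once of an allyl aryl ether that shifts its allyl group from oxygen to the ring carbon next door. I start from the same place. I look at `COc1cc[c:6]([O:7][CH2:8]/[CH:10]=[CH:4]/C)[cH:1][cH:2]1` and then at `COC1=[CH:2][C@@H:1]([C@@H:4](C)[CH:10]=[CH2:8])[C:6](=[O:7])C=C1`.

I read the drawings. O7 sits on ring carbon C6. C8 is the methylene group on O7. C10 and C4 are the two carbons of the alkene, and C4 carries the methyl group. C1 is the ring carbon next to C6. In the product O7-C8 is broken. C1-C4 is a new bond. C6-O7 rises to a double bond. C8-C10 rises to a double bond. C10-C4 drops to a single bond. The atoms O7, C8, C10, C4, C1 and C6 close a ring of six at the saddle point, and C2 lies outside it. The shape asked about is the boat.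

Now the forecaster's reasoning. The forecaster reasoned that the benzene ring must give up its delocalised electrons on the way to the dienone. It thought that this should make the step costlier than the all-aliphatic version. The forecaster judged that the product would lie above the reactant or only weakly below it. From that it expected a saddle point with the carbon-oxygen bond stretched and the new carbon-carbon bond still long. The forecaster argued that the boat would leave eclipsing contacts unrelieved, which the chair would relieve, and that this should add to the barrier. It thought that the methyl group on C4 would push the forming distance longer and the barrier higher. The forecaster assumed that the methoxy group would help the breaking bond mildly, and it expected little effect from it on the barrier. In the forecaster's view the saddle point would be neither early nor late.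

That is what the structures alone suggested to it. I move on to the calculation. I take geometry before energy.

I ask about the forming bond. The optimised saddle point has a C1-C4 distance of 2.33 Å at the transition state. On this length, the forecast of 2.25 Å for C1-C4 was 0.08 Å too short, which counts as a hit. For scale, the same pair of atoms ends at a C1-C4 distance of 1.57 Å at the product end of the path.

Next the breaking bond. It starts from an O7-C8 distance of 1.42 Å at the reactant end of the path. In the boat I find an O7-C8 distance of 2.34 Å at the transition state. The forecast of 1.95 Å for O7-C8 was 0.39 Å too short.

Is this a true saddle point? The structure carries a single imaginary frequency of 265i cm-1. In that mode, C1-C4 makes up 63% of the stretching of the two forming and breaking bonds in the imaginary mode.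

Lengths are one measure. Bond orders are another. A word on conventions: the charges are IAO charges and the bond orders are of Wiberg's kind, in the IAO basis, at B3LYP-D3(BJ)/def2-SVP. The calculation finds C1-C4 with a bond order of 0.32 at the transition state and O7-C8 with a bond order of 0.18. I turn these into progress. C1-C4 has covered 34% of the way to its product bond order. O7-C8 has covered 81% of the way to its product bond order. As to the sequence, along the path C1-C4 lags behind O7-C8, and the path runs in one stage.

The bonds around the ring of six come next. The carbonyl end shows C6-O7 with a bond order of 1.52 at the transition state, and the allyl part shows C8-C10 with a bond order of 1.61 and C10-C4 with a bond order of 1.35. On the benzene side I read C1-C6 with a bond order of 1.16 and C1-C2 with a bond order of 1.29.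

I check the charge on oxygen. O7 goes from -0.34 e on O7 at the reactant end of the path to -0.47 e on O7 at the transition state. Its partner C8 goes from -0.04 e on C8 at the reactant end of the path to -0.19 e on C8 at the transition state.

Where on the path does the saddle point stand? The two forming and breaking bonds have made 58% of their change in bond order on average. Concerning its position, the blind forecast that the transition state would be central holds: the transition state is central.

Only the energies are left. I fix the convention: the level is ωB97M-V/def2-TZVP//B3LYP-D3(BJ)/def2-SVP in the gas phase and the energies are given in electronic energy, unless something else is named; a barrier is counted from the reactant at its lowest located minimum. The two ends of the step are separated by a reaction energy of 7.9 kcal/mol in electronic energy between the separate, relaxed molecules of the two sides at ωB97M-V/def2-TZVP//B3LYP-D3(BJ)/def2-SVP in the gas phase. The boat itself comes out with a 42.0 kcal/mol barrier in electronic energy above the reactant at its lowest located minimum at ωB97M-V/def2-TZVP//B3LYP-D3(BJ)/def2-SVP in the gas phase. For the height of this climb, the blind forecast of 38.0 kcal/mol for the barrier in electronic energy above the reactant at its lowest located minimum at ωB97M-V/def2-TZVP//B3LYP-D3(BJ)/def2-SVP in the gas phase was 4.0 kcal/mol too low.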